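`CCC(=O)[N-:4][N+:6](C)=[CH2:8].COC[C:2]#[CH:5]`

The new bonds C8-C2 and N4-C5 have to form in the reaction `CCC(=O)[N-:4][N+:6](C)=[CH2:8].COC[C:2]#[CH:5]>>CCC(=O)[N:4]1[N:6](C)[CH2:8][C:2](COC)=[CH:5]1`. As drawn, from left to right, this step is a 1,3-dipolar cycloaddition of an azomethine imine to an alkyne. The azomethine imine is neutral overall and carries formal charges on two bonded nitrogens. N4 bears the negative charge and is bonded directly to the carbonyl carbon of a propanoyl group. N6 bears the positive charge, a methyl group and a double bond to C8, a methylene carbon with two hydrogens. The alkyne is terminal: C5 bears one hydrogen, and C2 bears a methoxymethyl group, whose ether oxygen stands one carbon away from C2. C8-C2 ties the methylene end of the imine to the substituted alkyne carbon, and N4-C5 ties the anionic nitrogen to the terminal one. C8-N6 drops to a single bond. C2-C5, a triple bond in the alkyne, is a double bond in the product. The ring of the product has five atoms: N4, N6, C8, C2 and C5. Neither nitrogen carries a formal charge in it. The structures are the gas-phase ones throughout, and a solvent model is laid on them in single-point calculations; the level is B3LYP-D3(BJ)/def2-SVP throughout, and the kind of energy is electronic; barriers are heights above the separated molecules. For this step a barrier of 7.7 kcal/mol in the gas phase stands beside one of 9.5 kcal/mol in a conductor-like polarizable continuum model of acetonitrile; that makes a shift of +1.8 kcal/mol. With 187 steps of this class counted, the barrier shifts by a median of +3.1 kcal/mol, in eight of ten steps by +1.7 kcal/mol to +5.7 kcal/mol; this step is one of the counted; it lies within that span. Turning to a further step of this class, to get the barrier in the conductor-like model of acetonitrile, add 3.1 kcal/mol to the one in the gas phase; the margin that goes with the estimate is 2.6 kcal/mol, the span's greatest distance from the median; the margin tells how well the one medium's barrier can stand in for the other's, nothing on the continuum model's accuracy; the margin of this class is larger than half of its median shift (2.6 kcal/mol against 3.1 kcal/mol): in eight of ten counted steps the barrier shifts the same way, by +1.7 kcal/mol at one end and +5.7 kcal/mol at the other. Worked through for this step, 7.7 kcal/mol plus 3.1 kcal/mol equals 10.8 kcal/mol, and the calculation in the conductor-like model of acetonitrile has 9.5 kcal/mol; the two lie 1.3 kcal/mol apart, inside the margin; without the 3.1 kcal/mol of the rule the gap is 1.8 kcal/mol.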